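The reactant `O[C@H]1C[C@H:9]2[O:4][C@@H:5]12` is drawn as a four-membered carbon ring fused to an epoxide. O4 bridges the two carbons C9 and C5, and these two carbons are also bonded to each other. C9 carries the hydrogen H9 and has a ring methylene group as its other neighbour. C5 sits next to the carbon that bears the hydroxyl group. In the product `O[C@H]1C[C-:9]=[O+:4][CH2:5]1` the fused pair of rings has become one five-membered ring that contains O4, and the hydroxyl group is still on its carbon. The whole change reads `O[C@H]1C[C@H:9]2[O:4][C@@H:5]12>>O[C@H]1C[C-:9]=[O+:4][CH2:5]1`.

Which bonds must change to get from one drawing to the other? H9 leaves its carbon, so C9-H9 breaks, and C5-H9 forms on the neighbouring carbon. The shared edge of the two rings, C9-C5, breaks, and this opens the bicycle. C9-O4 rises to a double bond in the product as drawn, with a formal negative charge on C9 and a formal positive charge on O4. At the saddle point three of the four named atoms form a ring, and one of the changing bonds lies outside that ring.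

The saddle point and the minima on both sides of it were optimised at B3LYP-D3(BJ)/def2-SVP, and every other level is a single point on those structures. How high is the barrier for this step, and what does each of the other levels give for it? On conventions, what follows is electronic energy at B3LYP-D3(BJ)/def2-SVP in the gas phase wherever nothing else is named, with each barrier counted from the minimum at the reactant end of the path.

For the barriers, with the saddle point and the minima on both sides kept as optimised at B3LYP-D3(BJ)/def2-SVP, the barrier in electronic energy above the minimum at the reactant end of the path in the gas phase comes to 63.7 kcal/mol at B3LYP-D3(BJ)/def2-SVP, 64.1 kcal/mol at B3LYP/def2-SVP and 62.7 kcal/mol at M06-2X/def2-TZVP.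

The reaction energies come next. The geometry's own level yields a 12.7 kcal/mol reaction energy in electronic energy between the minima at the two ends of the path at B3LYP-D3(BJ)/def2-SVP in the gas phase. With the dispersion term left out, the calculation finds a 13.2 kcal/mol reaction energy in electronic energy between the minima at the two ends of the path at B3LYP/def2-SVP//B3LYP-D3(BJ)/def2-SVP in the gas phase. The third level returns a 15.5 kcal/mol reaction energy in electronic energy between the minima at the two ends of the path at M06-2X/def2-TZVP//B3LYP-D3(BJ)/def2-SVP in the gas phase.

How far does each barrier stand from that of the geometry's own level? As for the dispersion term, at B3LYP-D3(BJ)/def2-SVP, in electronic energy, the D3(BJ) dispersion term moves the barrier, counted from the minimum at the reactant end of the path, by 0.4 kcal/mol, which counts as about the same. As for the third level, in electronic energy in the gas phase, the change from B3LYP-D3(BJ)/def2-SVP to M06-2X/def2-TZVP//B3LYP-D3(BJ)/def2-SVP moves the barrier, counted from the minimum at the reactant end of the path, by 0.9 kcal/mol, which counts as about the same.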